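Which bonds have to be made and which have to be broken in `O=[C:8]1[CH2:2][CH:3]=[C:7](C2CC2)[C@@H:6](c2ccccc2)[O:5]1>>O=[C:8]=[O:5].c1ccc(/[CH:6]=[C:7](/C2CC2)[CH:3]=[CH2:2])cc1`? As drawn, from left to right, this step is a retro-hetero-Diels-Alder loss of carbon dioxide from a 3,6-dihydro-2-pyranone to a diene. Take the left side, and you find one molecule with a ring of six atoms: C8, C2, C3, C7, C6 and O5, with O5 joined back to C8. What is C8? It is a carbonyl carbon, with a doubly bonded oxygen outside the ring and O5 as its ester oxygen. C2 is a methylene carbon. C3 carries one hydrogen and C7 carries the cyclopropyl group, and these two atoms share the double bond of the ring. C6 carries one hydrogen and the phenyl group, and as drawn it is the one stereocentre of the ring. Now you can answer the question. Two bonds break, C2-C8 and C6-O5, and you will find no new bond between atoms that stood apart in the reactant. What becomes of the atoms that lose their partners? C8 and O5 leave with the carbonyl oxygen as carbon dioxide, and O5-C8 rises to a double bond. C2-C3 rises to a double bond. C3-C7 drops to a single bond. C7-C6 rises to a double bond. One molecule goes in and two come out. On the right, C6 is a doubly bonded carbon, and C2, C3, C7 and C6 make up the chain of the diene. As its zero a barrier has the reactant at its lowest located minimum; all barriers rest on electronic energies from B3LYP-D3(BJ)/def2-SVP; the structures are the gas-phase ones throughout, and a solvent model is laid on them in single-point calculations. This step's barrier is 37.1 kcal/mol in a conductor-like polarizable continuum model of acetonitrile and 37.9 kcal/mol in the SMD (solvation model based on density) continuum model of acetonitrile; the shift with the change of model is +0.8 kcal/mol. Across the 493 steps counted in this class, a median shift of +0.7 kcal/mol is found, and a span of +0.3 kcal/mol to +1.1 kcal/mol for eight of ten; this step belongs to those counted and lies within that span. Where a further step of this class comes in, to get the barrier in the SMD model of acetonitrile, add 0.7 kcal/mol to the one in the conductor-like model of acetonitrile; the margin on that is 0.4 kcal/mol, the farthest that the span runs from its median; the margin takes up the spread of the shift: how near a continuum model comes to a real solvent is another matter; the margin of this class is larger than half of its median shift (0.4 kcal/mol against 0.7 kcal/mol): in eight of ten counted steps the barrier shifts the same way, by +0.3 kcal/mol at one end and +1.1 kcal/mol at the other. Carried out on this step, the rule gives 37.1 kcal/mol plus 0.7 kcal/mol, that is 37.8 kcal/mol; the barrier computed in the SMD model of acetonitrile is 37.9 kcal/mol; the two lie 0.1 kcal/mol apart, inside the margin; the barrier in the conductor-like model of acetonitrile, left as it is, lies 0.8 kcal/mol from the value computed in the SMD model of acetonitrile. On the same geometries the more reliable ωB97M-V/def2-TZVP puts this step's gas-phase barrier 8.2 kcal/mol higher than B3LYP-D3(BJ)/def2-SVP does.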